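Looking at `[OH:5][C:3]#[C:4][NH2:8]` next to `[CH:3]([C-:4]=[NH2+:8])=[O:5]`, the forecaster thought of an intramolecular hydrogen shift between two neighbouring atoms. As drawn, H5 sits on O5 in the reactant and on C3 in the product. C3-H5 forms and O5-H5 breaks. The reacting atoms H5, O5 and C3 make a ring of three atoms at the transition state.

The forecaster pictured H5 bridging O5 and C3 in a tight three-centre arrangement. It reasoned that the hydrogen would get no help from a base or a second molecule, so the barrier should be large. The forecaster argued that the amino group would stabilise the product. It thought that part of this help would already be felt at the transition state. Even so, the forecaster expected the step to be clearly uphill, so the transition state should be late. The forecaster guessed that the two distances to H5 would be close to each other at the saddle point, with the breaking bond stretched beyond a normal hydroxyl bond.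

Now the calculated geometry, lengths to begin with. The saddle point shows C3-H5 at 1.19 Å and O5-H5 at 1.32 Å at the transition state.

A note to myself on definitions for the next numbers: charges are IAO charges and bond orders are Wiberg bond orders in the IAO basis, at B3LYP-D3(BJ)/def2-SVP on the data set's geometries. At the saddle point the calculation gives a bond order of 0.50 for C3-H5 at the transition state and a bond order of 0.29 for O5-H5. On how far each has come: C3-H5 has made 62% of its change in bond order, and O5-H5 has made 74% of its change in bond order. Averaged over the pair, on average the two forming and breaking bonds stand at 68% of their change in bond order. For the skeleton around the three-membered ring the calculation gives a bond order of 2.09 for C3-C4, a bond order of 1.21 for O5-C3 and a bond order of 1.34 for N8-C4. The charges in the ring come out as H5 with a charge of 0.38 e, O5 with a charge of -0.50 e and C3 with a charge of 0.01 e.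

Next question: how high is the saddle point? The convention for all energies in these notes: unless something else is named, an energy here is an electronic energy at B3LYP-D3/TZVP in the gas phase, and a barrier is counted from the reactant as the data set optimised it on its own. The energies are the RGD1 data set's own, at B3LYP-D3/TZVP; the set assigned the saddle point to this reaction with a trained classifier and reports no path followed from it at a DFT level; bond orders and charges are ours, at B3LYP-D3(BJ)/def2-SVP on the data set's geometries. For the forward direction the calculation gives a barrier of 51.1 kcal/mol in electronic energy at B3LYP-D3/TZVP in the gas phase (above the reactant as the data set optimised it on its own). For the balance of the two sides it gives a reaction energy of -7.1 kcal/mol in electronic energy at B3LYP-D3/TZVP in the gas phase (between the molecules of the two sides, each as the data set optimised it on its own). At this level the step is downhill, so the forecaster's guess that it would be clearly uphill does not hold. The way back has a reverse barrier of 58.1 kcal/mol in electronic energy at B3LYP-D3/TZVP in the gas phase (above the product as the data set optimised it on its own).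

Now the verdicts, guess by guess, for my own calibration on this case. On the height: the blind forecast of 42.0 kcal/mol for the barrier in electronic energy at B3LYP-D3/TZVP in the gas phase (above the reactant as the data set optimised it on its own) came out 9.1 kcal/mol too low. On the forming bond: the blind forecast of 1.30 Å for C3-H5 at the transition state came out 0.11 Å too long, which counts as a hit. On the breaking bond: the forecast of 1.32 Å for O5-H5 came out exactly right, which counts as a hit. On the position of the saddle point: the blind forecast that the transition state would be late holds: the saddle point is late.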